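What could the forecaster see, and what could it not? The forecaster could see the structures and the bonds that change; it could see no number of the calculation. The step in question is `C[C:1](=[O:6])[O:8][C@H:5](c1cccc(F)c1)[CH3:7]>>C[C:1]([OH:6])=[O:8].Fc1cccc([CH:5]=[CH2:7])c1`. As drawn, from left to right, this step is an ester pyrolysis (syn elimination of an acid from a carboxylic or carbonic ester). In the drawing, C5 carries the aryl ring, with its fluorine in the meta position, and C7 is a methyl carbon that bears H7. O6 is the carbonyl oxygen of the acetyl group, and O8 joins that group to C5. Reading across the arrow, H7-O6 forms, while H7-C7 and C5-O8 break. C7-C5 rises to a double bond, O8-C1 rises to a double bond, and C1-O6 drops to a single bond. The acid and the styrene leave as two separate molecules.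

What can be argued from that drawing alone? The forecaster pictured O6 reaching across to take H7 from C7 as C5-O8 stretched. The forecaster reasoned that C5, with its aryl ring, could tolerate positive charge as O8 pulled away. It judged that the meta fluorine would dampen that support only mildly. The forecaster argued that O6 was a weak base, so the proton transfer should lag behind the carbon-oxygen cleavage. It expected a stretched C5-O8 bond at the transition state, with the new bond to H7 also clearly stretched. The forecaster thought that the benzylic support should keep the barrier under that of a simple primary alkyl acetate. It reasoned that the considerable bond stretching would still have to be paid for. The forecaster concluded that the transition state would be central along the path.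

What has to be known first is the geometry, and the natural place to begin is the carbon-oxygen bond that breaks. The optimised structure goes with C5-O8 measuring 1.45 Å at the reactant end of the path and C5-O8 measuring 2.13 Å at the transition state. The forecast of 2.10 Å for C5-O8 is 0.03 Å shorter than the calculated value and counts as a hit.

Where, then, does the travelling hydrogen stand? On the forming side, the comparison is between H7-O6 measuring 0.98 Å at the product end of the path and H7-O6 measuring 1.37 Å at the transition state. The forecast of 1.32 Å for H7-O6 is 0.05 Å shorter than the calculated value and counts as a hit. The bond that H7 leaves has its own pair of values, H7-C7 measuring 1.10 Å at the reactant end of the path and H7-C7 measuring 1.27 Å at the transition state. How are H7 and O8 placed about the axis that joins C7 and C5? The optimised structure shows an angle H7-C7-C5-O8 of 10° at the transition state.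

Distances alone leave open how much bonding remains, so a second measure is needed. Here by bond order is meant the Wiberg bond order in the IAO basis, by charge the IAO charge, at B3LYP-D3(BJ)/def2-SVP. The bond order of C5-O8 at the transition state, 0.28, is smaller than that of H7-C7, 0.53. For the new bond to H7, the calculation has a bond order of 0.32 for H7-O6 at the transition state. Around the ring it also has a bond order of 1.31 for C7-C5, a bond order of 1.46 for O8-C1 and a bond order of 1.43 for C1-O6.

How far has each bond come on its own scale? C5-O8 has made 68% of its change in bond order, H7-C7 has made 46% of its change in bond order and H7-O6 has made 39% of its change in bond order. On average the three forming and breaking bonds stand at 51% of their change in bond order. On the place of the saddle point along the path, the blind forecast that the transition state would be central holds: the saddle point is central. Along the path the bonds change in one stage.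

What do the atoms at the breaking bond carry? The calculation assigns C5 with a charge of 0.09 e at the reactant end of the path and C5 with a charge of 0.10 e at the transition state. Its neighbour in that bond has O8 with a charge of -0.36 e at the reactant end of the path and O8 with a charge of -0.50 e at the transition state. The travelling atom appears as H7 with a charge of 0.15 e at the reactant end of the path and H7 with a charge of 0.27 e at the transition state.

One thing remains to be asked, and that is what the step costs. What follows is free energy (harmonic, 1 M) at M06-2X/def2-TZVP on geometries from B3LYP-D3(BJ)/def2-SVP in the gas phase wherever nothing else is named, with each barrier counted from the minimum at the reactant end of the path. For the balance of the whole step, the calculation has a reaction energy in free energy (harmonic, 1 M) between the minima at the two ends of the path at M06-2X/def2-TZVP//B3LYP-D3(BJ)/def2-SVP in the gas phase that comes to 5.8 kcal/mol. For the climb itself, it arrives at a 44.7 kcal/mol barrier in free energy (harmonic, 1 M) above the minimum at the reactant end of the path at M06-2X/def2-TZVP//B3LYP-D3(BJ)/def2-SVP in the gas phase. The blind forecast of 37.0 kcal/mol for the barrier in free energy (harmonic, 1 M) above the minimum at the reactant end of the path at M06-2X/def2-TZVP//B3LYP-D3(BJ)/def2-SVP in the gas phase lies 7.7 kcal/mol under the calculated value.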